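`C=C[N:3]=[N+:4]=[N-:5].CCC(=O)/[CH:9]=[CH:6]\C`

What happens to the addition of this azide to a cis alkene when the group on C9 is a propanoyl group in one case and an isopropyl group in the other?

Let's take it slowly and start with what is drawn. The propanoyl member is `C=C[N:3]=[N+:4]=[N-:5].CCC(=O)/[CH:9]=[CH:6]\C>>C=C[N:3]1[N:4]=[N:5][C@H:9](C(=O)CC)[C@@H:6]1C`, and the isopropyl member is `C=C[N:3]=[N+:4]=[N-:5].CC(C)/[CH:9]=[CH:6]\C>>C=C[N:3]1[N:4]=[N:5][C@H:9](C(C)C)[C@@H:6]1C`. In both, the azide `C=C[N:3]=[N+:4]=[N-:5]` carries a vinyl group on N3, and the alkene carries a methyl group on C6. The two reactions differ at one position, the group on C9. That group is attached directly to a reacting atom. The new bond N5-C9 forms at C9. The product holds a ring of five atoms: N3, N4, N5, C9 and C6.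

What could one say from these structures alone? The forecaster reasoned that the azide would act through its highest occupied orbital on the alkene's lowest unoccupied orbital. The propanoyl group should conjugate with the double bond and lower that orbital. The forecaster expected the isopropyl group to raise that orbital and to leave a plain sluggish alkene. It concluded that the conjugated ketone would give the propanoyl member the lower barrier, and it guessed a size for the gap.

The setting, unless another is named: electronic energy, ωB97M-V/def2-TZVP//B3LYP-D3(BJ)/def2-SVP, the gas phase, with a barrier measured from the separated molecules. On the order of the two members: the blind forecast that the propanoyl member would have the lower barrier holds: the barrier in electronic energy above the separated molecules at ωB97M-V/def2-TZVP//B3LYP-D3(BJ)/def2-SVP in the gas phase for the propanoyl member, 17.0 kcal/mol, is lower than that for the isopropyl member, 21.1 kcal/mol. The blind forecast of 3.5 kcal/mol for the gap by which the propanoyl member would lie below the other, both barriers taken in electronic energy above the separated molecules at ωB97M-V/def2-TZVP//B3LYP-D3(BJ)/def2-SVP in the gas phase, came out 0.6 kcal/mol too small, which counts as a hit. Set side by side, the barrier in electronic energy above the separated molecules at ωB97M-V/def2-TZVP//B3LYP-D3(BJ)/def2-SVP in the gas phase of the isopropyl member lies 4.1 kcal/mol above that of the propanoyl member. The barrier in electronic energy above the separated molecules at B3LYP-D3(BJ)/def2-SVP in the gas phase for the isopropyl member, 14.2 kcal/mol, is higher than that for the propanoyl member, 11.0 kcal/mol.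

Now we can turn to the two transition states, one bond at a time. By bond order is meant the Wiberg bond order in the IAO basis, at B3LYP-D3(BJ)/def2-SVP. The changed group stands on C9. The next bond to ask about is N5-C9. N5-C9 at the transition state of the propanoyl member, 2.20 Å, is longer than that bond at the transition state of the isopropyl member, 2.14 Å. The share of its change in bond order that N5-C9 has made at the transition state of the propanoyl member, 34%, and that at the transition state of the isopropyl member, 37%, are about the same.

The other bond that forms is N3-C6, at the carbon bearing the methyl group. N3-C6 at the transition state of the isopropyl member, 2.20 Å, is longer than that bond at the transition state of the propanoyl member, 2.10 Å. The share of its change in bond order that N3-C6 has made at the transition state of the propanoyl member, 37%, is larger than that at the transition state of the isopropyl member, 31%.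

Now read each member on its own. N3-C6 at the transition state of the propanoyl member, 2.10 Å, is shorter than N5-C9, 2.20 Å, and N3-C6 and N5-C9 are about equally far along at the transition state of the propanoyl member. For the other member, N5-C9 at the transition state of the isopropyl member, 2.14 Å, is shorter than N3-C6, 2.20 Å. Looking along the path for both, the transition state is early in both members.

The step ends with the ring closed. At that end of the path, the reaction energy in electronic energy between the separate, relaxed molecules of the two sides at ωB97M-V/def2-TZVP//B3LYP-D3(BJ)/def2-SVP in the gas phase for the propanoyl member, -31.4 kcal/mol, is higher than that for the isopropyl member, -34.4 kcal/mol.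

One question remains for this pair. And the N5-C9 distance at the transition state, how does it stand beside the barrier?

In this pair the lower barrier in electronic energy above the separated molecules at ωB97M-V/def2-TZVP//B3LYP-D3(BJ)/def2-SVP in the gas phase goes with the longer N5-C9 distance at the transition state.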